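Picture the forecaster with nothing but the two drawings. The forecaster thought at once of a hydrogen pair handed from one carbon-carbon double bond to another, around a ring of six reacting atoms.

Let us put those drawings on the board ourselves. The reactants are `C[CH:1]=[CH2:6]` and `C/[CH:9]=[CH:8]/O`; the products are `C[C:1]#[CH:6]` and `C[CH2:9][CH2:8]O`. What has to change between the two sides? C1-H1 breaks and C6-H6 breaks on the first reactant. C9-H1 forms and C8-H6 forms on the second. The hydroxyl group stands on C8, and each of C1 and C9 bears a methyl group.

Now the forecaster's argument, which you should hear as its own. The forecaster reasoned that turning an alkene into an alkyne would cost a great deal. It reasoned that saturating the other double bond would repay only part of that cost. The forecaster concluded that the products should lie above the reactants, and that the transition state should therefore be late. It expected the breaking bonds to hydrogen to be stretched a good deal there, and it expected the forming ones to be fairly short already. For the barrier, the forecaster argued that four bonds would have to change at one six-membered transition state. It expected a high value on those grounds.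

What does the saddle point look like? The calculation gives C8-H6 at 1.38 Å and C9-H1 at 1.28 Å and C6-H6 at 1.35 Å and C1-H1 at 1.47 Å at the transition state. You can set the two new bonds side by side: C8-H6 at the transition state, 1.38 Å, is longer than C9-H1, 1.28 Å. For the two bonds of the first reactant, C1-H1 at the transition state, 1.47 Å, is longer than C6-H6, 1.35 Å.

Lengths are one measure; how far has each bond come? One convention is needed here: by bond order is meant the Wiberg bond order in the IAO basis, by charge the IAO charge, at B3LYP-D3(BJ)/def2-SVP on the data set's geometries. For the hydrogen H6, C6-H6 has made 50% of its change in bond order at the transition state, and C8-H6 has made 49% of its change in bond order. The calculation compares the two directly: at the transition state, C6-H6 and C8-H6 are about equally far along. For the hydrogen H1, C1-H1 has made 62% of its change in bond order at the transition state, and C9-H1 has made 60% of its change in bond order. Again there is a direct comparison: at the transition state, C1-H1 and C9-H1 are about equally far along. And over the whole set, the four forming and breaking bonds have made 55% of their change in bond order on average at the transition state. The two carbon-carbon bonds of the ring show up in the calculation as C1-C6 with a bond order of 2.31 and C8-C9 with a bond order of 1.25. Do the hydrogens carry charge? The calculation gives a charge of 0.11 e on H6 and a charge of 0.12 e on H1.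

Now you are ready to ask how high. A word on the energies: barriers are counted from the separate reactants, each as the data set optimised it on its own; unless something else is named they are given in electronic energy, in the gas phase, at B3LYP-D3/TZVP. The energies are the RGD1 data set's own, at B3LYP-D3/TZVP; the set assigned the saddle point to this reaction with a trained classifier and reports no path followed from it at a DFT level; bond orders and charges are ours, at B3LYP-D3(BJ)/def2-SVP on the data set's geometries. The calculation gives a 60.8 kcal/mol barrier in electronic energy at B3LYP-D3/TZVP in the gas phase (above the separate reactants, each as the data set optimised it on its own). Between the two sides it gives a reaction energy of 14.8 kcal/mol in electronic energy at B3LYP-D3/TZVP in the gas phase (between the molecules of the two sides, each as the data set optimised it on its own). For the back reaction it gives a 46.0 kcal/mol reverse barrier in electronic energy at B3LYP-D3/TZVP in the gas phase (above the separate products, each as the data set optimised it on its own).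

That leaves the guesses, which we take one at a time. On the height: the blind forecast of 70.0 kcal/mol for the barrier in electronic energy at B3LYP-D3/TZVP in the gas phase (above the separate reactants, each as the data set optimised it on its own) came out 9.2 kcal/mol too high. On the new bond at the carbon with the hydroxyl group: the blind forecast of 1.30 Å for C8-H6 at the transition state came out 0.08 Å too short, which counts as a hit. On the bond that the same hydrogen gives up: the forecast of 1.45 Å for C6-H6 came out 0.10 Å too long, which counts as a hit. On the position of the saddle point: the blind forecast that the transition state would be late does not hold: this is a central transition state.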